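`COC(OC)[C:4](=[O:8])[CH2:1][B:2](C)C`

Begin with what is drawn, and trust only that. C4 is a carbonyl carbon. It holds O8 by a double bond, and it also carries a dimethoxymethyl group and the methylene carbon C1. C1 carries the boron B2, and B2 bears two methyl groups. So boron sits on the carbon next to the carbonyl, and O8 stands one atom further along the chain from C1. The step as drawn is `COC(OC)[C:4](=[O:8])[CH2:1][B:2](C)C>>COC(OC)[C:4]([O:8][B:2](C)C)=[CH2:1]`. As drawn, from left to right, this step is a 1,3-shift of boron from carbon to oxygen in an alpha-boryl ketone. Reading the two sides against each other, B2-O8 forms and B2-C1 breaks, while C1-C4 rises to a double bond and C4-O8 drops to a single bond.

From these structures one would expect a boron with only two methyl groups to be eager for the lone pair on O8. The forecaster pictured the boron leaning toward O8 and a dative contact forming while B2-C1 had loosened only slightly. On that picture B2-O8 should change before B2-C1. The forecaster inferred a path in two stages through a single transition state. It reasoned that the transition state should lie early because the product looked clearly the more stable species. The forecaster argued that the boron's partial loss of planarity should cost energy and that the nearness of O8 should limit that cost.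

Before any check, fix the terms: energies are given in electronic energy at B3LYP-D3(BJ)/def2-SVP in the gas phase, unless something else is named, and a barrier is counted from the minimum at the reactant end of the path. By bond order is meant the Wiberg bond order in the IAO basis.

How far is B2 from O8, and from C1, at the opening point of the stretch? At 1% of the stretch of the path in which the bonds change the electronic energy at B3LYP-D3(BJ)/def2-SVP in the gas phase is 3.0 kcal/mol above the minimum at the reactant end of the path, with B2-O8 at 2.35 Å (bond order 0.11), B2-C1 at 1.61 Å (0.93).

Where on this stretch does the saddle point sit? The transition state comes at 40% of the stretch of the path in which the bonds change. The blind forecast that the transition state would be early does not hold: the two forming and breaking bonds have made 50% of their change in bond order at the transition state, on average: by that measure (under 40% early, over 60% late) it is central; where it lies on the way, in per cent of the stretch, is another measure.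

At what point is each of B2-O8 and B2-C1 half changed? B2-O8 is half changed at 35% of the stretch of the path in which the bonds change. B2-C1 is half changed at 42% of that stretch. Now the sequence. The blind forecast that B2-O8 would change before B2-C1 along the path has the numbers leaning for it: they put B2-O8 ahead, though not by enough on every measure for a firm call.

In how many stages do these bonds change? The forecast that the path would run in two stages does not hold: along the path the bonds change in one stage.

And how do B2-O8 and B2-C1 stand at the next point to inspect? At 50% of the stretch of the path in which the bonds change the electronic energy at B3LYP-D3(BJ)/def2-SVP in the gas phase is 6.7 kcal/mol above the minimum at the reactant end of the path, with B2-O8 at 1.49 Å (bond order 0.83), B2-C1 at 2.12 Å (0.27).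

The point at 50% of that stretch is not the path's end: its energy stands 27.5 kcal/mol above the minimum at the product end of the path. The calculation gives a -20.8 kcal/mol reaction energy in electronic energy between the minima at the two ends of the path at B3LYP-D3(BJ)/def2-SVP in the gas phase.

How high is the climb? It comes out as a barrier in electronic energy above the minimum at the reactant end of the path at ωB97M-V/def2-TZVP//B3LYP-D3(BJ)/def2-SVP in the gas phase that comes to 9.5 kcal/mol. Beside it stands a barrier in electronic energy above the minimum at the reactant end of the path at B3LYP-D3(BJ)/def2-SVP in the gas phase that comes to 11.2 kcal/mol. The blind forecast of 13.0 kcal/mol for the barrier in electronic energy above the minimum at the reactant end of the path at B3LYP-D3(BJ)/def2-SVP in the gas phase was 1.8 kcal/mol too high, which counts as a hit.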